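Begin with the ring of atoms in which the bonds change, and write the step down so that you can see it: `FC(F)(F)[C:2]([O:4][CH2:5][C:1](C1OCCO1)=[CH2:3])=[NH:9]>>FC(F)(F)[C:2](=[O:4])[NH:9][CH2:3][C:1](C1OCCO1)=[CH2:5]`. Where is that ring? Walk around it: N9 is joined to C2, C2 to O4, O4 to C5, C5 to C1 and C1 to C3, and the new link between N9 and C3 closes a ring of six atoms. C2 carries the trifluoromethyl group and C1 carries the dioxolane ring. What happens to the bonds? N9-C3 forms and O4-C5 breaks. Around the ring, C2-O4 rises to a double bond and C5-C1 rises to a double bond, while N9-C2 drops to a single bond and C1-C3 drops to a single bond. As drawn, from left to right, this step is a [3,3]-sigmatropic rearrangement of an allylic imidate to an amide (the Overman type).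

What shape do these atoms take at the saddle point? In the calculation it is a chair: the six atoms lie roughly as in the chair form of cyclohexane, not as in its boat form.

So how high is the pass between the two structures? From where do you count it? And does the number stay put when you change the level? Fix the convention before any energy: here the level is ωB97M-V/def2-TZVP//B3LYP-D3(BJ)/def2-SVP in the gas phase, energies are told in electronic energy and a barrier is measured from the reactant at its lowest located minimum, save where something else is named. In the calculation the saddle point carries a barrier that comes to 35.6 kcal/mol above the reactant at its lowest located minimum, in electronic energy at ωB97M-V/def2-TZVP//B3LYP-D3(BJ)/def2-SVP in the gas phase.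

Where else can you start the count? The path has a minimum at its reactant end, a starting point of its own. Computed from there, the same saddle point carries a barrier that comes to 27.9 kcal/mol above the minimum at the reactant end of the path, in electronic energy at ωB97M-V/def2-TZVP//B3LYP-D3(BJ)/def2-SVP in the gas phase.

Now keep the geometries and change the level. Level after level on the same structures (the saddle point and the minima on both sides, from B3LYP-D3(BJ)/def2-SVP), the barrier in electronic energy above the reactant at its lowest located minimum in the gas phase reads 30.3 kcal/mol at B3LYP-D3(BJ)/def2-SVP, 29.1 kcal/mol at B3LYP-D3(BJ)/def2-TZVP, 37.7 kcal/mol at M06-2X/def2-TZVP, 34.2 kcal/mol at PBE0-D3(BJ)/def2-SVP and 35.6 kcal/mol at ωB97M-V/def2-TZVP. Which way does each one move the number? Take them in turn against the level of the geometries. Set against B3LYP-D3(BJ)/def2-SVP, B3LYP-D3(BJ)/def2-TZVP//B3LYP-D3(BJ)/def2-SVP lowers the barrier, counted from the reactant at its lowest located minimum, by 1.2 kcal/mol; both barriers are in electronic energy in the gas phase. Next, set against B3LYP-D3(BJ)/def2-SVP, M06-2X/def2-TZVP//B3LYP-D3(BJ)/def2-SVP raises the barrier, counted from the reactant at its lowest located minimum, by 7.4 kcal/mol; both barriers are in electronic energy in the gas phase. And set against B3LYP-D3(BJ)/def2-SVP, PBE0-D3(BJ)/def2-SVP//B3LYP-D3(BJ)/def2-SVP raises the barrier, counted from the reactant at its lowest located minimum, by 3.9 kcal/mol; both barriers are in electronic energy in the gas phase.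

Where does the step lead? It leads to the amide `C=C(CNC(=O)C(F)(F)F)C1OCCO1`. The calculation gives a reaction energy of -26.1 kcal/mol between the minima at the two ends of the path, in electronic energy at B3LYP-D3(BJ)/def2-SVP in the gas phase. The computed step has a reaction energy of -25.1 kcal/mol between the minima at the two ends of the path, in electronic energy at ωB97M-V/def2-TZVP//B3LYP-D3(BJ)/def2-SVP in the gas phase.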